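A: Begin with what the forecaster could see: the two drawn structures, `C[CH2:6][O:1][N:9]=[C:8]=N` and `CCN([O-])C#[NH+]`, the list of bonds that change, and the method. No energy, no length and no charge from the calculation was available to it.

B: And what do the drawings say by themselves?

A: The ethyl carbon C6 is bonded to O1 in the reactant and to N9 in the product. C6-O1 breaks and C6-N9 forms. O1 and N9 are neighbours on both sides of the arrow. The reactant is drawn without formal charges; the product is drawn with a negative oxygen and a positive terminal nitrogen.

B: How did the forecaster get from there to a barrier?

A: The forecaster pictured C6 bridging O1 and N9 in one motion. It reasoned that a primary alkyl carbon would carry positive charge poorly and would have no lone pair or pi system to help the shift. It thought that partial bonding to two atoms at once should be costly, and that separating charge with no surrounding medium should add to the cost.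

B: And the look of the saddle point?

A: The forecaster assumed that the charge-separated product should lie above the reactant. From that it inferred a late transition state. It expected the breaking bond to be stretched past a normal single bond, and it expected the forming bond to be the shorter of the two while still longer than in the product.

B: Then the geometry. Where does the carbon start and end?

A: The optimised structures have C6-O1 at 1.42 Å at the reactant end of the path and C6-N9 at 1.49 Å at the product end of the path.

B: And in between, on the nitrogen side?

A: At the saddle point the calculation finds C6-N9 at 1.86 Å at the transition state. For that distance, the forecast of 1.95 Å for C6-N9 was 0.09 Å too long, which counts as a hit.

B: The oxygen side?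

A: There the structure shows C6-O1 at 1.97 Å. The forecast of 2.10 Å for C6-O1 was 0.13 Å too long, which counts as a hit.

B: How high is the saddle point?

A: A convention is needed for that: the level is M06-2X/def2-TZVP//B3LYP-D3(BJ)/def2-SVP in the gas phase and the energies are given in electronic energy, unless something else is named; a barrier is counted from the minimum at the reactant end of the path. The shift of C6 comes with a barrier in electronic energy above the minimum at the reactant end of the path at M06-2X/def2-TZVP//B3LYP-D3(BJ)/def2-SVP in the gas phase that comes to 81.3 kcal/mol. On the height, the blind forecast of 52.0 kcal/mol for the barrier in electronic energy above the minimum at the reactant end of the path at M06-2X/def2-TZVP//B3LYP-D3(BJ)/def2-SVP in the gas phase was 29.3 kcal/mol too low.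

B: What is left is how far the bonds have come at the top. On what scale?

A: A word on definitions: charges are IAO charges and bond orders are Wiberg bond orders in the IAO basis, at B3LYP-D3(BJ)/def2-SVP. On that scale, C6-N9 stands at 45% of its change in bond order at the transition state, and C6-O1 stands at 71% of its change in bond order.

B: And the two averaged?

A: The two forming and breaking bonds have made 58% of their change in bond order on average. As to where the saddle point lies along the path, the blind forecast that the transition state would be late does not hold: this is a central transition state.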